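Which bonds change in this step? Here it is: `Cc1c([C:7](C)=[O:8])[n+]([O-])c2cc(Cl)ccc2[n+]1[O-].[FeH2:6]<-1<-2(<-[P](C)(C)CC[NH:5]2CC[P:3]1(C)C)<-[C-]#[O+]>>Cc1c([C@H:7](C)[O-:8])[n+]([O-])c2cc(Cl)ccc2[n+]1[O-].[FeH+:6]<-1<-2(<-[C-]#[O+])<-[P](C)(C)CC[NH:5]1CC[P:3]2(C)C`. In the drawing C7-H6a forms while Fe6-H6a breaks. What happens here is a hydride transfer from iron to a carbonyl carbon, which gives an ion pair. Look at the metal first. In the starting complex Fe6 bears carbon monoxide and an amine pincer with two dimethylphosphino arms. Beside those groups, Fe6 carries the hydrogens H6b and H6a, and N5 of the pincer carries H5. The partner has a benzene ring with a chlorine, fused to a six-membered ring with two nitrogen oxide groups; that second ring also bears a methyl group and the acetyl group of C7 and O8. At the start the two molecules lie together as one complex. Both geometries and energies were obtained with OrbMol v2, which is a neural network potential. All three points were computed with paired spins, as a singlet.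

The forecaster had the structures, the type of step, the method and a remark on the start, and no number. The forecaster took H6b and H6a to stand opposite each other on iron, judged H6b a very strong donor, and concluded that the Fe6-H6a bond was weak and strongly hydridic. It counted the electron-rich phosphine arms as pushing further density onto iron, a push that the single carbon monoxide only partly offset. It judged the acceptor unusually good, with C7 attached to an electron-poor diazine ring whose nitrogen oxide groups and remote chlorine left a low-lying empty orbital ready to take hydride and help spread the developing charge. It also reasoned that H5 would hydrogen bond to O8 in the starting complex and that this contact would strengthen as oxygen gained charge, pulling the transition state down considerably, although no proton moved in this step. Against all this it weighed the cost of separating charge in the gas phase and of leaving a cationic iron with an open site. Close contact between the alkoxide and the N5-H5 group seemed to recover most of that cost, perhaps not all of it, the start being an already stabilised complex. It settled on a low barrier, a slightly uphill step, and a roughly central but slightly early transition state, with Fe6-H6a somewhat stretched and C7-H6a still long.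

Now for the calculation. How far has the hydrogen travelled at the transition state? C7-H6a is 1.71 Å in the transition structure, and Fe6-H6a is 1.63 Å in the transition state. The guess of 1.62 Å for C7-H6a at the saddle ended up 0.09 Å too short, and the forecast of 1.67 Å for Fe6-H6a in the transition structure proved 0.04 Å too long. What about the amine hydrogen? O8···H5 is 2.09 Å at the saddle point, and N5-H5 measures 1.02 Å in the transition state. At the transition state O8-C7 measures 1.24 Å, and at the saddle point Fe6-H6b measures 1.55 Å. Fe6-P3 comes to 2.18 Å at the transition state, and Fe6-N5 is 2.07 Å at the saddle. Bond lengths at the start and the end are left out, as too few were checked. What does the end look like? The drawing leaves it out, but at the end H6a is still held by Fe6 as well. At the end H5 is still on N5 and holds O8, and the two ions lie together as a pair.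

How high is the climb, and where does the step finish? OrbMol v2 approximates ωB97M-V/def2-TZVPD; a small network trained at this level on similar steps corrected the electronic energies. The electronic energies contain no zero-point energy, while a hydrogen moves in this step. Counting starts at the starting minimum, with gas-phase electronic energy. This step has a barrier of 9.3 kcal/mol. Only one starting conformer and arrangement of the partners was followed. The end lies 1.5 kcal/mol below the start. On the barrier the forecaster offered 7.0 kcal/mol, which is 2.3 kcal/mol too low. The forecast of 1.0 kcal/mol for end minus start came out 2.5 kcal/mol too high.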